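`O=[C:1]=[CH:3]Cl.FC(F)[CH:5]=[O:9]`

Chlorine sits on C3, the end carbon of the ketene `O=[C:1]=[CH:3]Cl`. C1, its central carbon, carries the doubly bonded oxygen. The difluoromethyl group sits on C5, the aldehyde carbon of `[O:9]=[CH:5]C(F)F`, and C5 is double-bonded to O9. I commit to the bonds. C3-C5 forms. C1-O9 forms. C3-C1 drops to a single bond. C5-O9 drops to a single bond. The product `O=C1O[C@H](C(F)F)[C@H]1Cl` is a four-membered ring.

How high is the climb? The forecaster reasoned that both substituents would activate the partners. It expected a barrier somewhat below that of the parent pair of ketene and formaldehyde. It thought a four-centre closure would still demand a large rearrangement of geometry. How much energy comes back? The forecaster reasoned that two pi bonds would be traded for two sigma bonds. That should release energy. It expected the four-membered ring and the lost aldehyde carbonyl to eat into that gain.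

Now I need an energy. Unless something else is named, an energy here is an electronic energy at ωB97M-V/def2-TZVP on geometries from B3LYP-D3(BJ)/def2-SVP in the gas phase, and a barrier is counted from the separated molecules. For this saddle point the calculation finds a barrier of 16.4 kcal/mol in electronic energy above the separated molecules at ωB97M-V/def2-TZVP//B3LYP-D3(BJ)/def2-SVP in the gas phase. On the height of the climb, the blind forecast of 30.0 kcal/mol for the barrier in electronic energy above the separated molecules at ωB97M-V/def2-TZVP//B3LYP-D3(BJ)/def2-SVP in the gas phase was 13.6 kcal/mol too high.

I go up the ladder of energies. First stands a barrier of 18.0 kcal/mol in electronic energy with zero-point energy above the separated molecules at ωB97M-V/def2-TZVP//B3LYP-D3(BJ)/def2-SVP in the gas phase. Next I write down a barrier of 17.2 kcal/mol in enthalpy above the separated molecules at ωB97M-V/def2-TZVP//B3LYP-D3(BJ)/def2-SVP in the gas phase. The step to free energy brings a barrier of 30.7 kcal/mol in free energy (harmonic, 1 atm) above the separated molecules at ωB97M-V/def2-TZVP//B3LYP-D3(BJ)/def2-SVP in the gas phase. I pause on the soft vibrations. After Grimme, each vibration's entropy lies between that of a harmonic oscillator and that of a free rotor, a softer vibration sitting closer to the rotor, while zero-point energy and enthalpy stay harmonic. With that treatment I have a barrier of 31.2 kcal/mol in free energy (low modes after Grimme, 1 atm) above the separated molecules at ωB97M-V/def2-TZVP//B3LYP-D3(BJ)/def2-SVP in the gas phase. Changing the standard state brings me to a barrier of 29.3 kcal/mol in free energy (low modes after Grimme, 1 M) above the separated molecules at ωB97M-V/def2-TZVP//B3LYP-D3(BJ)/def2-SVP in the gas phase. The harmonic counterpart stands at a barrier of 28.8 kcal/mol in free energy (harmonic, 1 M) above the separated molecules at ωB97M-V/def2-TZVP//B3LYP-D3(BJ)/def2-SVP in the gas phase.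

Now I move the zero. The new count gives a barrier of 18.2 kcal/mol in electronic energy above the complex of the two partners at ωB97M-V/def2-TZVP//B3LYP-D3(BJ)/def2-SVP in the gas phase. The same saddle point also has a barrier of 21.5 kcal/mol in free energy (low modes after Grimme, 1 M) above the complex of the two partners at ωB97M-V/def2-TZVP//B3LYP-D3(BJ)/def2-SVP in the gas phase.

Next I want the gap between the two zeros. Counted from the complex of the two partners the barrier in electronic energy at B3LYP-D3(BJ)/def2-SVP in the gas phase is 4.3 kcal/mol higher than counted from the separated molecules. Keep basis-set superposition in mind: with a double-zeta basis, partners that sit close use each other's basis functions, so the complex and the saddle point both come out a few kcal/mol too low relative to the separated molecules.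

Last, I look at the product side. The calculation puts there a reaction energy in electronic energy between the separate, relaxed molecules of the two sides at ωB97M-V/def2-TZVP//B3LYP-D3(BJ)/def2-SVP in the gas phase that comes to -41.6 kcal/mol. The blind forecast of -18.0 kcal/mol for the reaction energy in electronic energy between the separate, relaxed molecules of the two sides at ωB97M-V/def2-TZVP//B3LYP-D3(BJ)/def2-SVP in the gas phase was 23.6 kcal/mol too high.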